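As drawn in `C=[CH:2]C.C[N:9](C)[C:8](=O)O>>C=[C:2](C)[N:9](C)C.O=[CH:8]O`, a methyl group and a doubly bonded methylene end sit on C2 beside H2, two methyl groups sit on N9, and a carbonyl oxygen and a hydroxyl group sit on C8, the carbon joined to N9. What changes in this step is this: a carbon-hydrogen bond forms, a carbon-nitrogen bond forms, a carbon-hydrogen bond breaks and a carbon-nitrogen bond breaks; the class of this step holds steps that start from two molecules, taken from a public data set and computed anew, that share one pattern of such changes with it. For the class it counts which bonds change and which of them share an atom, nothing else in the molecules; no member has more than 9 non-hydrogen atoms.

What are the two molecules? One is propene, `C=[CH:2]C`, and C2 is its middle carbon, the alkene carbon that carries the single hydrogen H2. The other is dimethylcarbamic acid, `C[N:9](C)[C:8](=O)O`, in which the nitrogen N9 is bonded to C8, the carbon of the acid group. Each is drawn with no formal charge.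

Which bonds change, and between which atoms? On the propene side, C2-H2 breaks. On the acid side, N9-C8 breaks. C8-H2 forms, joining the hydrogen of the propene to the acid carbon. N9-C2 forms, joining the nitrogen of the acid to the middle carbon of the propene. The reacting atoms are two carbons, one nitrogen and one hydrogen, and each of them stands in two of these four bonds.

What do the reacting atoms form at the saddle point? C2, H2, C8 and N9 form a ring of four atoms there, and its four sides are the four bonds that change.

What do the new bonds make? They give an enamine, `C=[C:2](C)[N:9](C)C`, with C2 bearing N9 where it bore H2, and formic acid, `O=[CH:8]O`, with C8 bearing the former H2 where it bore N9.

The two barriers told here count from the separated molecules; in this class two molecules meet at the saddle point; all at B3LYP-D3(BJ)/def2-SVP, geometries and harmonic frequencies too, as ideal gases at 298.15 K and 1 atm each. Zero-point energy, thermal enthalpy and entropy all change on the way up; the first two changes, and minus the temperature times the third, make the electronic barrier a free energy of activation. This step's barrier goes from 85.4 kcal/mol in electronic energy to 98.7 kcal/mol in free energy: by +13.3 kcal/mol. By itself the entropy term is +15.2 kcal/mol: two molecules that moved freely are one unit at the saddle point, and that motion is now vibration. 60 steps counted for the class: a median correction of +11.3 kcal/mol, four in five between +8.1 kcal/mol and +12.3 kcal/mol; this step's correction lies over that range. A margin of 3.2 kcal/mol around the electronic barrier plus 11.3 kcal/mol took in at least four in five of these steps: keep it for a further step. Tried on this step: 85.4 kcal/mol and 11.3 kcal/mol add up to 96.7 kcal/mol; the calculation gives 98.7 kcal/mol: 2.0 kcal/mol off, inside the margin; the margin is the greater distance from the median to an end of the range, so a step past the end nearer the median may still fall inside it.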